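In `CS(=O)(=O)[N:9]=[N+:7]=[N-:3].CC/[CH:2]=[CH:1]/C=O>>CC[C@@H:2]1[N:9](S(C)(=O)=O)[N:7]=[N:3][C@H:1]1C=O`, the azide carries the methanesulfonyl group on N9, N7 is its middle nitrogen and N3 its end nitrogen. On the alkene, C2 bears the ethyl group and C1 bears the formyl group. The product as drawn holds a ring of five atoms, N9, N7, N3, C1 and C2, with the methanesulfonyl group still on N9 and the ethyl and formyl groups on the two neighbouring ring carbons. N9-C2 forms and N3-C1 forms. C2-C1 drops to a single bond, and N9-N7 drops to a single bond. The step drawn here, read from left to right, is a 1,3-dipolar cycloaddition of an azide to an alkene.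

The saddle point of this step, where the reacting atoms form a ring of five atoms, and the minima on both sides were optimised at B3LYP-D3(BJ)/def2-SVP. Each other level named below is a single point on those geometries. How high is the barrier at each level, what reaction energy belongs to it, and how far does each barrier lie from the one at the level of the geometry? The level is B3LYP-D3(BJ)/def2-SVP in the gas phase, the energies are given in electronic energy and a barrier is counted from the separated molecules, unless something else is named. The level of the optimisation itself yields a barrier of 8.2 kcal/mol at B3LYP-D3(BJ)/def2-SVP in the gas phase, in electronic energy, above the separated molecules, and the step comes with a -24.9 kcal/mol reaction energy at B3LYP-D3(BJ)/def2-SVP in the gas phase, in electronic energy, between the separate, relaxed molecules of the two sides.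

The other levels now come one functional after another, and within a functional one basis set after another. What barrier comes out at the first of them? On the same geometries, the calculation yields a barrier of 14.6 kcal/mol at PBE0-D3(BJ)/def2-TZVP//B3LYP-D3(BJ)/def2-SVP in the gas phase, in electronic energy, above the separated molecules and a -24.2 kcal/mol reaction energy at PBE0-D3(BJ)/def2-TZVP//B3LYP-D3(BJ)/def2-SVP in the gas phase, in electronic energy, between the separate, relaxed molecules of the two sides. With B3LYP-D3(BJ)/def2-SVP as the reference, PBE0-D3(BJ)/def2-TZVP//B3LYP-D3(BJ)/def2-SVP gives a barrier, counted from the separated molecules, that is 6.4 kcal/mol higher, in electronic energy in the gas phase.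

Next stands a pair of levels that share a functional and differ in basis set. For the first of the pair, the calculation arrives at a barrier of 13.0 kcal/mol at ωB97X-D/def2-SVP//B3LYP-D3(BJ)/def2-SVP in the gas phase, in electronic energy, above the separated molecules and a -31.7 kcal/mol reaction energy at ωB97X-D/def2-SVP//B3LYP-D3(BJ)/def2-SVP in the gas phase, in electronic energy, between the separate, relaxed molecules of the two sides. With B3LYP-D3(BJ)/def2-SVP as the reference, ωB97X-D/def2-SVP//B3LYP-D3(BJ)/def2-SVP gives a barrier, counted from the separated molecules, that is 4.8 kcal/mol higher, in electronic energy in the gas phase. Its partner yields a barrier of 15.1 kcal/mol at ωB97X-D/6-311+G(d,p)//B3LYP-D3(BJ)/def2-SVP in the gas phase, in electronic energy, above the separated molecules and a -27.1 kcal/mol reaction energy at ωB97X-D/6-311+G(d,p)//B3LYP-D3(BJ)/def2-SVP in the gas phase, in electronic energy, between the separate, relaxed molecules of the two sides. With B3LYP-D3(BJ)/def2-SVP as the reference, ωB97X-D/6-311+G(d,p)//B3LYP-D3(BJ)/def2-SVP gives a barrier, counted from the separated molecules, that is 6.9 kcal/mol higher, in electronic energy in the gas phase.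

A last pair is built in the same way. One member comes to a barrier of 14.3 kcal/mol at M06-2X/6-311+G(d,p)//B3LYP-D3(BJ)/def2-SVP in the gas phase, in electronic energy, above the separated molecules and a -28.0 kcal/mol reaction energy at M06-2X/6-311+G(d,p)//B3LYP-D3(BJ)/def2-SVP in the gas phase, in electronic energy, between the separate, relaxed molecules of the two sides. With B3LYP-D3(BJ)/def2-SVP as the reference, M06-2X/6-311+G(d,p)//B3LYP-D3(BJ)/def2-SVP gives a barrier, counted from the separated molecules, that is 6.1 kcal/mol higher, in electronic energy in the gas phase. The other member comes to a barrier of 19.5 kcal/mol at M06-2X/def2-TZVP//B3LYP-D3(BJ)/def2-SVP in the gas phase, in electronic energy, above the separated molecules and a -22.1 kcal/mol reaction energy at M06-2X/def2-TZVP//B3LYP-D3(BJ)/def2-SVP in the gas phase, in electronic energy, between the separate, relaxed molecules of the two sides. With B3LYP-D3(BJ)/def2-SVP as the reference, M06-2X/def2-TZVP//B3LYP-D3(BJ)/def2-SVP gives a barrier, counted from the separated molecules, that is 11.3 kcal/mol higher, in electronic energy in the gas phase.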